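On seeing the two structures, the forecaster thought of what silicon would gain on oxygen. The step as drawn is `c1cncc([C:2](=[O:1])[CH2:4][SiH3:5])c1>>c1cncc([C:2]([O:1][SiH3:5])=[CH2:4])c1`. On the left, Si5 is bonded to the methylene carbon C4, and C4 is bonded to the carbonyl carbon C2, which carries the pyridine ring. On the right, Si5 is bonded to O1, the C2-O1 double bond has become a single bond, and C2 and C4 are joined by a double bond. As drawn, from left to right, this step is a 1,3-shift of a silyl group from carbon to oxygen.

Which way should the energy go? The forecaster reasoned that the step would trade a silicon-carbon bond for a much stronger silicon-oxygen bond. The product should therefore lie below the reactant.

How high should the climb be? The forecaster pictured silicon bonded at once to the departing carbon and the incoming oxygen. The forecaster argued, mistakenly, that the pyridine ring would take up negative charge on the carbon-oxygen fragment; such a charge lies on O1 and C4 and cannot spread by conjugation into a ring on the middle carbon, C2. It reasoned that the ring would also conjugate with the new carbon-carbon double bond. On that reasoning, both effects should lower the barrier somewhat against an alkyl ketone. The forecaster expected the hydrogens on silicon to leave that atom easy to reach. The carbonyl oxygen would still have to bend toward silicon. The silicon-carbon bond would have to stretch before the new contact could pay for it. The forecaster judged that these costs would outweigh the help, and it reasoned its way to one figure for the barrier.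

Where should the saddle point stand between the two ends? The forecaster reasoned that the release of energy would pull it toward the reactant. Both partial bonds should still be well developed. The forecaster concluded that the transition state would be central.

How long should the two partial bonds be? The forecaster expected the silicon-carbon bond to be stretched beyond its normal length. The silicon-oxygen contact should be noticeably longer than a normal single bond. The forecaster assumed that this contact would already be a real bond. The forecaster concluded with a figure for each of the two.

The calculation takes up the energy next. The setting, unless another is named: electronic energy, B3LYP-D3(BJ)/def2-SVP, the gas phase, with a barrier measured from the minimum at the reactant end of the path. The two ends of the path are set apart by a reaction energy of -4.8 kcal/mol at B3LYP-D3(BJ)/def2-SVP in the gas phase, in electronic energy, between the minima at the two ends of the path.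

How much does the medium move the climb? At B3LYP-D3(BJ)/def2-SVP, in electronic energy, the SMD (solvation model based on density) continuum model of acetonitrile in place of the gas phase moves the barrier, counted from the reactant at its lowest located minimum, by 0.5 kcal/mol: the two values count as about the same. At B3LYP-D3(BJ)/def2-SVP, in electronic energy, the SMD (solvation model based on density) continuum model of toluene in place of the gas phase moves the barrier, counted from the reactant at its lowest located minimum, by 0.5 kcal/mol: the two values count as about the same.

How high is the climb itself? The calculation gives a 27.0 kcal/mol barrier at M06-2X/def2-TZVP//B3LYP-D3(BJ)/def2-SVP in the gas phase, in electronic energy, above the minimum at the reactant end of the path. A second functional yields a 29.5 kcal/mol barrier at PBE0-D3(BJ)/def2-SVP//B3LYP-D3(BJ)/def2-SVP in the gas phase, in electronic energy, above the minimum at the reactant end of the path. A third yields a 32.4 kcal/mol barrier at ωB97X-D/def2-SVP//B3LYP-D3(BJ)/def2-SVP in the gas phase, in electronic energy, above the minimum at the reactant end of the path. Then comes a 30.7 kcal/mol barrier at B3LYP-D3(BJ)/def2-SVP in the gas phase, in electronic energy, above the minimum at the reactant end of the path. The blind forecast of 30.0 kcal/mol for the barrier in electronic energy above the minimum at the reactant end of the path at B3LYP-D3(BJ)/def2-SVP in the gas phase proved 0.7 kcal/mol too low, which counts as a hit.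

What motion carries the molecule across? The saddle point has a single imaginary frequency of 481i cm-1. Si5-O1 makes up 32% of the stretching of the two forming and breaking bonds in the imaginary mode, and Si5-C4 makes up 68% of the stretching of the two forming and breaking bonds in the imaginary mode.

How long is the breaking bond? Its starting point is Si5-C4 at 1.90 Å at the reactant end of the path. The optimised saddle point then has Si5-C4 at 2.25 Å at the transition state. The forecast of 2.25 Å for Si5-C4 proved exactly right, which counts as a hit.

How long is the forming bond? Its end point is Si5-O1 at 1.68 Å at the product end of the path. The computed saddle point has Si5-O1 at 1.92 Å at the transition state. The forecast of 1.95 Å for Si5-O1 proved 0.03 Å too long, which counts as a hit.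

What remains is the look of the saddle point. The charges are IAO charges and the bond orders are of Wiberg's kind, in the IAO basis. The two bonds to silicon appear as Si5-O1 with a bond order of 0.45 at the transition state and Si5-C4 with a bond order of 0.42. The carbon and oxygen frame has C4-C2 with a bond order of 1.34 and C2-O1 with a bond order of 1.34. Si5-O1 has covered 56% of the way to its product bond order, and Si5-C4 has covered 54% of the way to its product bond order. On average the two forming and breaking bonds stand at 55% of their change in bond order. As to the place of the saddle point between the two ends, the blind forecast that the transition state would be central holds: this is a central transition state.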